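`FC(F)(F)[C:7]#[N+:1][S-:4].CC(C)N(C)[C:5]#[N:6]>>CC(C)N(C)[c:5]1[s:4][n:1][c:7](C(F)(F)F)[n:6]1`

`FC(F)(F)[C:7]#[N+:1][S-:4].CN(c1ccccc1)[C:5]#[N:6]>>CN(c1ccccc1)[c:5]1[s:4][n:1][c:7](C(F)(F)F)[n:6]1`

The two reactions shown share their class: either one, taken from left to right as drawn, is a 1,3-dipolar cycloaddition of a nitrile sulfide to a cyano group.

The single change between the two structures is one group on the amine nitrogen: an isopropyl group in the isopropyl member, a phenyl group in the phenyl member. On the left-hand side of each reaction stand two separate molecules. One is the same in both members: the nitrile sulfide, a chain of C7, N1 and S4 with a trifluoromethyl group on C7, a formal positive charge on N1 and a formal negative charge on S4. The other is the partner that carries the cyano group, C5 triple-bonded to N6, with C5 attached to an amine nitrogen that also bears a methyl group. On the right-hand side of each reaction stands one molecule, built around a five-membered ring of C5, S4, N1, C7 and N6. That ring holds two bonds absent from the left-hand side: the new bond C7-N6 and the new bond S4-C5. The triple bonds between C7 and N1 and between C5 and N6 are gone, each pair of atoms remaining bonded within the ring, and the two formal charges are gone too. The changed group is attached to the amine nitrogen on both sides, and that nitrogen is bonded to C5, so the group stands two bonds from C5, on no atom whose bonds change. On the right-hand side that nitrogen lies outside the ring.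

The reaction energies compared come from the single level B3LYP-D3(BJ)/def2-SVP, for the gas phase; either member's reaction energy is a difference between the separate, relaxed molecules of the two sides: right-hand side less left-hand side; the same structures, optimised at B3LYP-D3(BJ)/def2-SVP, are used for both kinds of energy, and the harmonic frequencies come from that level; two reaction energies within 1.0 kcal/mol of each other are too close to call; otherwise the more negative one is named as the lower; the conditions behind a free energy are an ideal gas at 1 atm for each molecule, and 298.15 K; two molecules end as one in both reactions: translation and rotation are given up for vibration, a loss of entropy that the free energy counts and the electronic energy does not.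

The isopropyl member's reaction energy in electronic energy amounts to -69.1 kcal/mol, the phenyl member's to -67.2 kcal/mol, so that the isopropyl member lies 1.9 kcal/mol lower.

The reaction energies in free energy are -51.8 kcal/mol (the isopropyl member) and -49.7 kcal/mol (the phenyl member), so that the isopropyl member lies 2.1 kcal/mol lower.

The phenyl member's reaction energy less the isopropyl member's equals the energy of an exchange on paper, in which the phenyl member's reaction runs forwards and the isopropyl member's backwards.

As the kind of energy changes, the isopropyl member's reaction energy shifts by +17.3 kcal/mol, the phenyl member's by +17.5 kcal/mol; that takes the difference from +1.9 kcal/mol to +2.1 kcal/mol: a change of 0.2 kcal/mol.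

The count for this class covers 40 pairs built from 30 reactions: one reaction energy shifts by 16.8 kcal/mol and a pair's difference by 0.5 kcal/mol (median sizes); in eight pairs out of ten the difference changes by 0.7 kcal/mol at most; of 32 pairs with a lower member in electronic energy, that member is still the lower in free energy in 29, the other one in none, and the call is too close in 3; this pair is part of that count.

If the pair is a new one of this class, the difference in free energy can be put equal to the one in electronic energy, a rule that is off by 0.7 kcal/mol or less eight times out of ten; the lower member stays the lower in 29 of 32 pairs that can be ranked; single reaction energies are shifted at least twice as much, 16.8 kcal/mol against 0.5 kcal/mol in the median; what is measured is the change of the kind of energy, not the error of the harmonic treatment.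

For this pair the rule is off by 0.2 kcal/mol, a miss within the 0.7 kcal/mol that covers eight pairs in ten; and the isopropyl member keeps the lower reaction energy from electronic energy to free energy.

How often such an estimate holds was counted on some computed cases of the class; for further cases it may hold less often.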